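`FC(F)(F)[C:8]#[N+:3][O-:5].C/[CH:2]=[N:1]/c1ccc(F)cc1`

C8-N1 and O5-C2 are the two bonds to be made in `FC(F)(F)[C:8]#[N+:3][O-:5].C/[CH:2]=[N:1]/c1ccc(F)cc1>>C[C@H:2]1[O:5][N:3]=[C:8](C(F)(F)F)[N:1]1c1ccc(F)cc1`. Neither partner is drawn with a bond that breaks outright.

The step drawn here, read from left to right, is a 1,3-dipolar cycloaddition of a nitrile oxide to an imine.

What is the first molecule? It is the nitrile oxide `[O-:5][N+:3]#[C:8]C(F)(F)F`. C8 carries a trifluoromethyl group and is triply bonded to N3. N3 bears the formal positive charge and is joined to O5, which bears the formal negative charge.

What is the second molecule? It is the imine `C/[CH:2]=[N:1]/c1ccc(F)cc1`. C2 carries a methyl group and one hydrogen and is doubly bonded to N1, and N1 carries a para-fluorophenyl group.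

Which end finds which partner? The carbon end of the nitrile oxide, C8, bonds to the imine nitrogen, N1. The oxygen end, O5, bonds to the imine carbon, C2.

What becomes of the multiple bonds? C8-N3, triple in the nitrile oxide, is a double bond in the product. N1-C2 drops to a single bond. Both atom pairs stay joined.

What does the product look like? It is a five-membered ring running through C2, O5, N3, C8 and N1, with no formal charges left on N3 or O5. N1 now has three single bonds, to C8, to C2 and to the aryl ring. C2 is a stereocentre, drawn with one configuration, and holds its methyl group and hydrogen beside O5 and N1.

The level is B3LYP-D3(BJ)/def2-SVP throughout, and the kind of energy is electronic; every structure stays as optimised in the gas phase; a solvent model changes the energy alone; barriers are heights above the separated molecules.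

This step's barrier is 2.2 kcal/mol in the gas phase and 3.1 kcal/mol in a conductor-like polarizable continuum model of acetonitrile: a change of +0.9 kcal/mol.

Looking at all 73 counted steps of this class, the shift of the barrier has +2.2 kcal/mol as its median and +0.6 kcal/mol to +3.2 kcal/mol as the span of eight in ten; this step belongs to those counted and lies within that span.

Should a further step of the class come up, its barrier in the gas phase plus 2.2 kcal/mol stands for the one in the conductor-like model of acetonitrile, the margin being 1.6 kcal/mol (so far does the span reach from its median); no error of a continuum model is in that margin, only the spread of the shift; the margin of this class is larger than half of its median shift (1.6 kcal/mol against 2.2 kcal/mol): in eight of ten counted steps the barrier shifts the same way, by +0.6 kcal/mol at one end and +3.2 kcal/mol at the other.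

This step's barrier by the rule is 2.2 kcal/mol plus 2.2 kcal/mol, which is 4.4 kcal/mol, while the conductor-like model of acetonitrile gives 3.1 kcal/mol, and that leaves 1.3 kcal/mol, inside the margin; without the 2.2 kcal/mol of the rule the gap is 0.9 kcal/mol, the smaller of the two: here the 2.2 kcal/mol takes the estimate further off.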